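`C[C:1](C)=[S+:8][O-:2].O=C/[CH:7]=[CH:4]/c1ccco1>>C[C:1]1(C)[S:8][O:2][C@@H:4](c2ccco2)[C@@H:7]1C=O`

`C[C:1](C)=[S+:8][O-:2].CC/[CH:4]=[CH:7]/C=O>>CC[C@@H:4]1[O:2][S:8][C:1](C)(C)[C@H:7]1C=O`

The two reactions drawn here belong to one class: read from left to right, each is a 1,3-dipolar cycloaddition of a sulfine (a thiocarbonyl oxide) to an alkene.

What stays the same in the 2-furyl member and the ethyl member is the sulfine and the set of bond changes. The sulfine carries two methyl groups on C1, which is doubly bonded to S8; S8 holds O2 by a single bond, with a formal plus charge on S8 and a formal minus charge on O2. Its partner in each case is an aldehyde with a trans double bond C7-C4, the formyl group standing on C7. The bond C1-C7 forms and the bond O2-C4 forms, so the two ends of the sulfine, C1 and O2, join the two alkene carbons. In the same step C1-S8 drops to a single bond and C7-C4 drops to a single bond; no bond breaks as drawn. The one group that is changed stands on C4: the 2-furyl member has a 2-furyl ring there, attached through the ring carbon next to the ring oxygen, and the ethyl member has an ethyl group. C4 is thus an atom that gains a bond, O2-C4. Each product is a five-membered ring of C1, S8, O2, C4 and C7, with two methyl groups on C1, the formyl group on C7 and the varied group on C4.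

No lower barrier is named where the two lie within 1.0 kcal/mol; no structure is optimised anew in the solvent model: the geometries are the gas-phase ones; the numbers compared are electronic energies at B3LYP-D3(BJ)/def2-SVP; both members' barriers are counted from the separated molecules. The members are compared by their exo transition states, and the endo ones are left out.

In the gas phase, the 2-furyl member has a barrier of 10.1 kcal/mol and the ethyl member one of 8.2 kcal/mol, a gap of 1.9 kcal/mol with the ethyl member as the lower.

For the 2-furyl member the barrier in a conductor-like polarizable continuum model of acetonitrile is 14.0 kcal/mol, for the ethyl member it is 12.0 kcal/mol; the ethyl member's is the lower by 2.0 kcal/mol.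

The change from the gas phase to the conductor-like model of acetonitrile moves the 2-furyl member's barrier by +3.9 kcal/mol and the ethyl member's by +3.8 kcal/mol; with its sign, as the ethyl member's barrier less the 2-furyl member's, the gap reads -1.9 kcal/mol and then -2.0 kcal/mol: a move of 0.1 kcal/mol.

For the 436 pairs counted in this class, which 356 reactions make up, the sizes of the moves have these medians: 2.2 kcal/mol for a barrier, 0.7 kcal/mol for a gap; for eight of ten gaps the move is 1.1 kcal/mol or less; among the 297 pairs with a called gap in the gas phase the order is the same in the conductor-like model of acetonitrile for 252, the other way round for none and too close to call for 45; this pair is one of those counted.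

Turning to a further pair of the class, the gap in the gas phase carries over to the conductor-like model of acetonitrile as it is, within 1.1 kcal/mol in eight cases of ten; the barriers themselves move at least twice as far: 2.2 kcal/mol in the median against 0.7 kcal/mol; the 1.1 kcal/mol comes from the spread of the gaps' moves and says nothing of the error of the continuum model.

Here the gap moves by 0.1 kcal/mol, which is within the allowance of 1.1 kcal/mol; the pair's order holds: the ethyl member has the lower barrier in the gas phase and in the conductor-like model of acetonitrile.

How often such an estimate holds was counted on some computed cases of the class; for further cases it may hold less often.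

Oxidised sulfur needs a larger basis than def2-SVP. B3LYP-D3(BJ)/def2-SVP puts the gas-phase barriers too low: on the same geometries ωB97M-V/def2-TZVP gives 21.2 kcal/mol for the 2-furyl member and 19.4 kcal/mol for the ethyl member.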